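Notes for later. Start with what sits where: in `CCCC[N:5](C)C` N5 carries two methyl groups and a butyl chain, and in `N#C[CH2:1][Br:6]` C1 carries a cyano group and Br6. The whole step as drawn is `CCCC[N:5](C)C.N#C[CH2:1][Br:6]>>CCCC[N+:5](C)(C)[CH2:1]C#N.[Br-:6]`. Two bonds change: N5-C1 forms and C1-Br6 breaks.

The step drawn here, read from left to right, is a Menshutkin reaction (an amine with an alkyl halide).

From the structures one would expect N5 to attack C1 from the back side and push out Br6 as bromide. The forecaster reasoned that both bonds would change in concert through a single transition state, with no intermediate and no second stage. The cyano group on C1 should make that carbon more electrophilic, and it should also spread the partial negative charge expected on C1 at the saddle point. Bromide should be a good leaving group, and the polar medium should ease the charge separation. The forecaster thought that the two methyl groups and the butyl chain would leave N5 open to attack. The forecaster concluded that these factors would make for a fairly low barrier. The forecaster argued that bond making would have to run ahead of bond breaking since the reaction would create charge from neutral partners, so N5-C1 should change before C1-Br6. The forecaster judged that the transition state would be central.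

Now the path. For everything below, barriers are counted from the complex of the two partners; the geometries were optimised in that medium too; unless something else is named they are given in electronic energy, in a conductor-like polarizable continuum model of acetonitrile, at B3LYP-D3(BJ)/ma-def2-SVP (with p functions on hydrogen). Bond orders are Wiberg bond orders in the IAO basis and charges are IAO charges.

The atoms to watch are N5, C1 and Br6. At 4% of the stretch of the path in which the bonds change the electronic energy at B3LYP-D3(BJ)/ma-def2-SVP (with p functions on hydrogen) in a conductor-like polarizable continuum model of acetonitrile is 2.0 kcal/mol above the complex of the two partners, with N5-C1 at 2.58 Å (bond order 0.07), C1-Br6 at 2.08 Å (0.84).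

Where does the transition state lie? The transition state lies at 37% of the stretch of the path in which the bonds change. The blind forecast that the transition state would be central does not hold: judged by how far the bond changes have come, the transition state is early.

How high is it? In the calculation the climb to that saddle point is a barrier in electronic energy above the complex of the two partners at B3LYP-D3(BJ)/ma-def2-SVP (with p functions on hydrogen) in a conductor-like polarizable continuum model of acetonitrile that comes to 6.6 kcal/mol. Beside it stands a barrier in electronic energy above the complex of the two partners at ωB97M-V/def2-TZVP//B3LYP-D3(BJ)/ma-def2-SVP (with p functions on hydrogen) in a conductor-like polarizable continuum model of acetonitrile that comes to 13.3 kcal/mol. The blind forecast of 15.0 kcal/mol for the barrier in electronic energy above the complex of the two partners at B3LYP-D3(BJ)/ma-def2-SVP (with p functions on hydrogen) in a conductor-like polarizable continuum model of acetonitrile came out 8.4 kcal/mol too high.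

Do the bonds change together or one after the other? N5-C1 reaches half of its change at 56% of the stretch of the path in which the bonds change. C1-Br6 reaches half of its change at 42% of that stretch. As to the sequence, the blind forecast that N5-C1 would change before C1-Br6 along the path has the numbers leaning against it: they put C1-Br6 ahead, though not by enough on every measure for a firm call. The profile's shape next: the forecast that the path would run in one stage holds: the path has a single stage.

Now look again at N5-C1 and C1-Br6. At 76% of the stretch of the path in which the bonds change the electronic energy at B3LYP-D3(BJ)/ma-def2-SVP (with p functions on hydrogen) in a conductor-like polarizable continuum model of acetonitrile is 5.0 kcal/mol below the complex of the two partners, with N5-C1 at 1.86 Å (bond order 0.69), C1-Br6 at 2.72 Å (0.15).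

Note that the point at 76% of that stretch is not the path's end: its energy stands 22.1 kcal/mol above the minimum at the product end of the path. The calculation gives a -27.1 kcal/mol reaction energy in electronic energy between the minima at the two ends of the path at B3LYP-D3(BJ)/ma-def2-SVP (with p functions on hydrogen) in a conductor-like polarizable continuum model of acetonitrile.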